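In the step `C/[N:1]=[CH:5]/[CH:8]=[CH:4]\[O:7][SiH:2](C)C>>C[N:1](/[CH:5]=[CH:8]\[CH:4]=[O:7])[SiH:2](C)C`, what becomes of N1-Si2 and O7-Si2, and of the bonds along the chain that runs from N1 to O7?

The step drawn here, read from left to right, is a 1,5-shift of a silyl group from oxygen to nitrogen.

N1-Si2 has to be made and O7-Si2 has to be broken; these are the only two bonds that appear or vanish as drawn. The starting molecule is an open chain of five heavy atoms, N1, C5, C8, C4 and O7, with Si2 attached at the oxygen end. N1 is joined to C5 by a double bond and carries a methyl group, so that end of the chain is an imine. C5 is joined to C8 by a single bond, C8 to C4 by a double bond and C4 to O7 by a single bond, so the other end is a silyl enol ether. C5, C8 and C4 each bear one hydrogen. Si2 bears one hydrogen and two methyl groups, and all three stay on silicon through the step. The methyl group on N1 stays in place as well.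

Along the chain, the drawn double and single bonds exchange places. C5-C8 rises to a double bond, and C4-O7 rises to a double bond. N1-C5 drops to a single bond, and C8-C4 drops to a single bond.

The product is a silylated enamine with an aldehyde at its other end. N1 now bears the methyl group, the silyl group and C5, while O7 is the aldehyde oxygen on C4. C5 and C8 now form the carbon-carbon double bond of the enamine.

B3LYP-D3(BJ)/def2-SVP, gas phase, for energies, geometries and harmonic frequencies alike; in this class one molecule passes through the saddle point, and both barriers count from the reactant at its lowest located minimum.

The energy that vibrations keep at absolute zero, the zero-point energy, differs between starting point and saddle point: that difference is added.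

The barrier goes from 3.6 kcal/mol in electronic energy to 4.1 kcal/mol with zero-point energy: by +0.5 kcal/mol.

In the 46 reactions counted for this class the median correction is +0.5 kcal/mol, four in five from +0.3 kcal/mol to +0.9 kcal/mol.

A margin of 0.4 kcal/mol around the electronic barrier plus 0.5 kcal/mol took in at least four in five of these reactions: keep it for a further reaction.

Here: 3.6 kcal/mol plus 0.5 kcal/mol makes 4.1 kcal/mol, against 4.1 kcal/mol computed: 0.0 kcal/mol apart, inside the margin.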